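`CO[c:6]1[cH:9][cH:7][cH:5]c(=O)[o:3]1.CO[C:1]#[CH:8]>>CO[C@@:6]12[CH:9]=[CH:7][C@@H:5](C(=O)[O:3]1)[CH:8]=[C:1]2OC`

`CO[c:6]1oc(=O)[cH:5][cH:7][cH:9]1.FC(F)(F)[C:1]#[CH:8]>>CO[C@:6]12OC(=O)[C@H:5]([CH:7]=[CH:9]1)[CH:8]=[C:1]2C(F)(F)F`

Each of the two reactions drawn here, read from left to right, is a Diels-Alder reaction of a 2-pyrone with an alkyne.

Same pyrone in both: a six-membered ring of O3, C6, C9, C7, C5 and a carbonyl carbon, with a methoxy group on C6. Same kind of partner too. In the methoxy member and in the trifluoromethyl member alike it is a terminal alkyne, with C1 triple-bonded to C8 and a hydrogen on C8.

Bond changes as drawn, once for both: two bonds form, C5-C8 and C6-C1, and none breaks. C8-C1 drops to a double bond. C7-C9 rises to a double bond. C5-C7 and C9-C6 drop to single bonds.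

The one group that changes sits on C1: a methoxy group in the methoxy member, a trifluoromethyl group in the trifluoromethyl member. Note the position: it is directly on a reacting atom, the alkyne carbon that gains the new bond to C6. The methoxy member therefore carries two methoxy groups, one from each partner.

Each product is a bridged bicyclic lactone. C5 and C6 become the bridgeheads, linked through C7 and C9, through C8 and C1, and through O3 and the carbonyl carbon. C6 keeps its methoxy group, and the varied group stays on C1, now a ring alkene carbon next to bridgehead C6.

Two barriers that lie 1.0 kcal/mol or less apart count as too close to call; both members' barriers are counted from the separated molecules; both levels use one set of geometries, optimised at B3LYP-D3(BJ)/def2-SVP; the kind of energy and the medium stay the same throughout: electronic energy, in the gas phase.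

At B3LYP/def2-SVP the calculation gives 28.3 kcal/mol for the methoxy member and 24.1 kcal/mol for the trifluoromethyl member: the trifluoromethyl member has the lower barrier, by 4.2 kcal/mol.

The methoxy member's barrier stands at 19.4 kcal/mol and the trifluoromethyl member's at 14.8 kcal/mol at B3LYP-D3(BJ)/def2-SVP; between the two lies a gap of 4.6 kcal/mol, the trifluoromethyl member being the lower.

Going from B3LYP/def2-SVP to B3LYP-D3(BJ)/def2-SVP, the barrier of the methoxy member moves by -8.9 kcal/mol, that of the trifluoromethyl member by -9.3 kcal/mol; the gap, the trifluoromethyl member's barrier less the methoxy member's, goes from -4.2 kcal/mol to -4.6 kcal/mol: a move of 0.4 kcal/mol.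

Taking the counted pairs of the class together, 533 pairs of 315 reactions, by size, the median move is 9.3 kcal/mol for a barrier and 0.9 kcal/mol for a gap, and eight gaps of ten move by 2.0 kcal/mol or less; counted over the 329 pairs whose gap is called at B3LYP/def2-SVP: the same order at B3LYP-D3(BJ)/def2-SVP in 238, the other order in 6, too close to call in 85; this pair is one of those counted.

For a further pair of this class, the gap at B3LYP/def2-SVP carries over to B3LYP-D3(BJ)/def2-SVP as it is, within 2.0 kcal/mol in eight cases of ten; the barriers themselves move at least twice as far: 9.3 kcal/mol in the median against 0.9 kcal/mol; how true either level is lies outside these numbers.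

The gap of this pair moves by 0.4 kcal/mol, which lies within the 2.0 kcal/mol that covers eight cases of ten; the pair's order holds: the trifluoromethyl member has the lower barrier at B3LYP/def2-SVP and at B3LYP-D3(BJ)/def2-SVP.

How often such an estimate holds was counted on some computed cases of the class; for further cases it may hold less often.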